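In the reactant `C[C:7]12CCC[N:6]1[O:1]2` a three-membered ring of C7, N6 and O1 shares one edge with a five-membered ring made of C7, three methylene carbons and N6. C7 carries a methyl group and has no hydrogen; its four neighbours are that methyl carbon, a ring methylene, N6 and O1. N6 is bonded to a methylene carbon, to C7 and to O1. In the step considered here C7-N6 breaks. This bond is the shared edge of the two rings, so once it is gone only O1 and the methylene chain link the two atoms, and the product `C[C-:7]1CCC[N:6]=[O+:1]1` is a six-membered ring. As drawn, the product bears a negative formal charge on C7 and a positive one on O1, which is joined to N6 by a double bond.

From these structures the forecaster reasoned that a negative charge on a carbon with only alkyl neighbours would have nothing to stabilise it, a mistaken premise here, since C7 is also bonded to the positive O1 and can share its charge with N6 by resonance. It reasoned that the positive end would likewise receive no help except from the ring carbon on nitrogen. With no medium to screen separated charges, the product was expected to lie high above the reactant, and the opening of the small ring was expected to repay only part of that cost. The forecaster concluded that the barrier should be high. It reasoned that the breaking bond would have to become long, and the charges would have to develop, before the energy stopped rising, so that the transition state should be late. The forecaster argued that the path should be a single climb through one transition state, because only one bond breaks and no other forms or breaks in sequence.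

Two conventions are needed for following the path: energies are given in electronic energy at B3LYP-D3(BJ)/def2-SVP in the gas phase, unless something else is named, and a barrier is counted from the minimum at the reactant end of the path, and bond orders are Wiberg bond orders in the IAO basis. The quantity to watch from the reactant end is the separation of C7 and N6, along with the bond order that remains between them. On the way up, at 26% of the stretch of the path in which the bonds change the electronic energy at B3LYP-D3(BJ)/def2-SVP in the gas phase is 25.3 kcal/mol above the minimum at the reactant end of the path, with C7-N6 at 1.62 Å (bond order 0.86). What to look for next is the place where the energy reaches its maximum, and how long the bond is there. In the calculation, at 135% of that stretch the energy is 50.8 kcal/mol, with C7-N6 at 2.25 Å (bond order 0.19). This point is the top of the path, which amounts to a 50.8 kcal/mol barrier in electronic energy above the minimum at the reactant end of the path at B3LYP-D3(BJ)/def2-SVP in the gas phase; a single-point energy on the same geometries yields a 54.3 kcal/mol barrier in electronic energy above the minimum at the reactant end of the path at ωB97M-V/def2-TZVP//B3LYP-D3(BJ)/def2-SVP in the gas phase. On the height of the climb, the blind forecast of 45.0 kcal/mol for the barrier in electronic energy above the minimum at the reactant end of the path at B3LYP-D3(BJ)/def2-SVP in the gas phase was 5.8 kcal/mol too low. Regarding the location of the saddle point, the blind forecast that the transition state would be late holds: judged by how far the bond changes have come, the transition state is late. The forecast that the path would run in one stage holds: the path runs in one stage.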